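On seeing the reaction `O=C(/[CH:7]=[CH:8]/c1ccc[nH]1)/C=C(/C=C/c1ccc[nH]1)O.C1[CH:3]=[CH:2][CH:9]=[CH:5]1.c1cccc(Nc2c(c(=O)c2Nc2ccccc2)=O)c1>>[C@H:8]1(c2[nH]ccc2)[C@@H:5]2[CH:9]=[CH:2][C@@H:3](C2)[C@@H:7]1C(=O)/C=C(/C=C/c1[nH]ccc1)O.c1ccc(cc1)Nc1c(c(=O)c1Nc1ccccc1)=O`, the forecaster thought that the cyclopentadiene should add across one vinyl arm of the substrate. As drawn, the step is a Diels-Alder reaction of an unsaturated carbonyl compound with a squaramide beside it. As drawn, C8-C5 and C7-C3 form, C7-C8, C5-C9 and C2-C3 drop to single bonds, and C9-C2 rises to a double bond. The diphenylsquaramide appears unchanged on both sides of the arrow.

The forecaster was given the structures, the changing bonds, the method and the questions, and no number. The forecaster reasoned that C7 was the carbon alpha to the carbonyl and C8 the beta carbon with the pyrrole ring on it. It reasoned that the acceptor orbital had its largest coefficient at C8, so the diene should bond there first. The transition state should therefore be asynchronous, with C8-C5 clearly shorter than C7-C3. The forecaster expected the diphenylsquaramide to polarise the enone and to increase that imbalance. In the forecaster's view the pyrrole would work the other way, as a strong donor conjugated through the alkene into the carbonyl. The forecaster thought this conjugation would be partly lost at the transition state, which would raise the barrier and keep the imbalance moderate. The forecaster reasoned that a simple activated enone would have a fairly low barrier. It argued that the push-pull stabilisation of the dienophile would raise the cost, and that activation by the diphenylsquaramide would lower it only partly.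

The energies and geometries were taken from a neural network potential, OrbMol v2. The potential approximates ωB97M-V with def2-TZVPD. Energies and geometries both include a correction from a small network trained on like steps at the potential's target DFT level. The measure is gas-phase electronic energy, from the reactant-side minimum; in that minimum the molecules lie together as a single complex. The step faces a barrier that comes to 22.3 kcal/mol. The blind guess of 17.0 kcal/mol for the barrier was 5.3 kcal/mol too low. The step as a whole comes with an energy of reaction of -16.0 kcal/mol between the path's two minima, where the products lie together as one complex. One conformer and arrangement of the partners was followed, and a lower one may exist.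

For the new bonds, the optimised geometry has C8-C5 of length 1.57 Å at the end of the path and C7-C3 measuring 1.56 Å at the path's end. Wiberg bond orders were computed with GFN2-xTB. Across the two forming bonds, the calculation shows a bond order of 0.38 for C8-C5 at the saddle and a bond order of 0.25 for C7-C3. The three drawn double bonds show a bond order of 1.37 for C7-C8, a bond order of 1.42 for C5-C9 and a bond order of 1.47 for C2-C3. Within the diene, the drawn single bond shows a bond order of 1.41 for C9-C2.

Turning to the lengths, the optimised structure shows C8-C5 at 2.10 Å at the saddle point. The forecast of 2.12 Å for C8-C5 ended up 0.02 Å too long. The other new bond is C7-C3 measuring 2.29 Å at the transition state. The forecast of 2.52 Å for C7-C3 came out 0.23 Å too long. The drawing leaves out a hydrogen bond from a hydrogen on nitrogen of the diphenylsquaramide to a carbonyl oxygen (two bonds from C7), present at all three points. Not drawn is a hydrogen bond at all three points, from a hydrogen on nitrogen to a carbonyl oxygen of the diphenylsquaramide. The carbonyl group on the alkene lies under the diene (endo), and the other approach is not told here.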